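The question: for the step `N[CH:5]([CH:8]=[O:2])[CH:1](N)[CH3:9]>>N/[CH:5]=[CH:8]\[OH:2].N[CH:1]=[CH2:9]`, how far apart do the barriers from two kinds of calculation on the same geometries stand, where does this step lie among the steps of its class, and what is to be allowed for on a next step of that class? The steps of one class all share one pattern of changing bonds between the same elements; in this step a hydrogen-oxygen bond forms, a carbon-carbon bond breaks, a carbon-hydrogen bond breaks, two carbon-carbon single bonds become double bonds and a carbon-oxygen double bond becomes a single bond; the members are steps that start from one molecule, taken from two public data sets and computed anew. Of a structure only the changing bonds, and which of them have an atom in common, decide on membership; 10 non-hydrogen atoms is the largest member's size.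

An amino group sits on C5 and another on C1, the two neighbouring carbons joined by C5-C1. C5 also carries the aldehyde group, with C8 as its carbon and O2 as its oxygen. C1 also carries a methyl group, C9, and H9 is one of the three hydrogens of that methyl group. The reactant `[CH3:9][CH:1](N)[CH:5](N)[CH:8]=[O:2]` is thus an aldehyde on a chain of four carbons, with amino groups on the two central carbons. C9-H9 breaks and O2-H9 forms, which carries H9 from the methyl carbon to the aldehyde oxygen. C5-C1 breaks, and the molecule splits in two. C1-C9 rises to a double bond, C5-C8 rises to a double bond, and C8-O2 drops to a single bond. At the saddle point O2, C8, C5, C1, C9 and H9 form a ring of six atoms. The products are the enol `N/[CH:5]=[CH:8]\[OH:2]`, with its hydroxyl group on C8 and its amino group on C5, and `[CH2:9]=[CH:1]N`, with its amino group on C1 and a methylene end at C9.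

On geometries from B3LYP-D3(BJ)/def2-SVP throughout: electronic energies in the gas phase, with barriers from the minimum at the reactant end of the path. This step's barrier reads 35.4 kcal/mol at B3LYP-D3(BJ)/def2-SVP and 46.6 kcal/mol at ωB97M-V/def2-TZVP, a move by +11.2 kcal/mol. That move has a median of +6.4 kcal/mol in its class (32 steps computed alike) and runs from +4.3 kcal/mol to +8.1 kcal/mol in eight of ten: this step lies over the upper end of that span. In eight of ten or more of these steps the class's median, added to the barrier at B3LYP-D3(BJ)/def2-SVP, gave the barrier at ωB97M-V/def2-TZVP to within 2.1 kcal/mol: on a next step of the class computed alike allow for that much. Left as it stands, this step's 35.4 kcal/mol at B3LYP-D3(BJ)/def2-SVP lies 11.2 kcal/mol from its barrier at ωB97M-V/def2-TZVP; adding the median gives 41.8 kcal/mol and leaves 4.8 kcal/mol: outside the allowance. This step is one of the 32 steps counted.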